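How high is the barrier when a ruthenium hydride hands its hydrogen to a ketone? The step is drawn here: `CN(C)[C@@]1(C)c2ccccc2CC[C:1]1=[O:6].[RuH2:4]<-1<-2(<-[P](C)(CC[NH:3]1CC[P]2(C)C)C)<-[C-]#[O+]>>CN(C)[C@@]1(C)c2ccccc2CC[C@H:1]1[O-:6].[RuH+:4]<-1<-2(<-[C-]#[O+])<-[P](CC[NH:3]1CC[P]2(C)C)(C)C`. What happens here is the shift of a hydride from a pincer complex of ruthenium to a carbonyl group, as far as the ion pair. By the drawing, C1-H4 forms while Ru4-H4 breaks. The origin of coordinates and energies is OrbMol v2 (a neural network potential). The ligands of Ru4 at the start include carbon monoxide and an amine pincer with two dimethylphosphino arms, and beside H4 the metal carries a second hydride. The amine nitrogen N3 carries H3. The ketone carbon C1 lies in a ring fused to an aromatic ring, and the ring carbon bonded to C1 bears a methyl and a dimethylamino group. The two molecules lie together as a single complex at the start.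

The forecaster was given the structures, the type of step, the method and a remark on the start, and no number. The forecaster reasoned that H4 sat opposite the other hydride or a similarly strong donor, which weakened Ru4-H4, and that the electron-rich phosphine arms and the neutral amine added to this push while the single carbon monoxide withdrew only modestly. It expected N3-H3 to hold the ketone through a hydrogen bond to O6 that strengthened as charge built on O6, in a concerted outer-sphere approach with H3 staying on N3. It judged the ketone the hindered part, because C1 sat beside a fully substituted ring carbon and the aryl ring gave C1 no direct help, and it placed the barrier slightly above that of a simple ketone. It reasoned that separating charge in the gas phase was costly, but that attraction within the tight pair, the hydrogen bond and an open site on the cationic metal fragment limited the cost, leaving a modestly uphill step. The forecaster also expected a late-leaning saddle point with H4 partly transferred.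

The calculated geometry comes first. C1-H4 is 1.61 Å at the saddle, and at the transition state Ru4-H4 reads 1.75 Å. For C1-H4 in the transition structure the forecast stood at 1.55 Å, 0.06 Å too short, and the guess of 1.85 Å for Ru4-H4 at the saddle point was 0.10 Å too long. At the transition state O6···H3 comes to 2.05 Å, and N3-H3 measures 1.03 Å in the transition structure. The angle Ru4-H4-C1 measures 143° at the transition state, and the angle N3-H3-O6 is 148° in the transition structure. At the saddle point Ru4-N3 measures 2.19 Å, and O6-C1 is 1.25 Å in the transition state. No bond lengths are given for the start and the end, as too few were checked. At the end H4 still bridges to Ru4, though the drawing shows no bond, and at the end H3 is still on N3 and holds O6, and the two ions lie together as a pair.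

OrbMol v2 approximates ωB97M-V/def2-TZVPD, and a small network trained at that level on similar steps corrected its electronic energies. The electronic energies include no zero-point energy, while a hydrogen moves in this step. The zero is the starting form, with gas-phase electronic energy. The step faces a barrier that comes to 8.3 kcal/mol. The barrier is counted from one conformer and arrangement of the partners, and a lower one is not ruled out. For the barrier the forecast was 12.0 kcal/mol, 3.7 kcal/mol too high. The end lies 4.9 kcal/mol above the start. For the end minus the start the forecast came to 6.0 kcal/mol, 1.1 kcal/mol too high.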